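`[CH:7]#[N+:8][NH-:2].CC(C)(C)[CH:4]=[CH2:3]`

Two bonds have to be made here: C7-C4 forms and N2-C3 forms. As drawn, nothing breaks outright. I start from `[CH:7]#[N+:8][NH-:2]` and `CC(C)(C)[CH:4]=[CH2:3]`. The three-atom partner runs C7, N8, N2, with a formal plus on N8 and a formal minus on N2. The alkene is C4 joined to C3, and C4 carries the tert-butyl group while C3 is the methylene end.

I pair the ends. C7 goes to the substituted carbon C4. N2 goes to the methylene carbon C3. That gives `CC(C)(C)[C@H:4]1[CH:7]=[N:8][NH:2][CH2:3]1`. I check the drawn bonds inside it. C7-N8 drops to a double bond. C4-C3 drops to a single bond. The formal charges on N8 and N2 are gone in the product. N2 keeps its hydrogen. C4 becomes a stereocentre.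

At the saddle point the reacting atoms C7, N8, N2, C3 and C4 form a ring of five atoms. The saddle point and the minima on both sides were optimised at B3LYP-D3(BJ)/def2-SVP. The other levels are single points on those structures.

Now I need energies, and I fix my convention once: what follows is electronic energy at B3LYP-D3(BJ)/def2-SVP in the gas phase wherever nothing else is named, with each barrier counted from the separated molecules.

What is open? How high is the climb to this saddle point? How does the answer differ when I change the level? I take the shifts one level at a time.

I begin with the level that keeps the basis set of the geometry: set against B3LYP-D3(BJ)/def2-SVP, PBE0-D3(BJ)/def2-SVP//B3LYP-D3(BJ)/def2-SVP moves the barrier, counted from the separated molecules, by 0.5 kcal/mol, which counts as about the same, both in electronic energy in the gas phase.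

Next I change functional and basis set alike: set against B3LYP-D3(BJ)/def2-SVP, M06-2X/def2-TZVP//B3LYP-D3(BJ)/def2-SVP raises the barrier, counted from the separated molecules, by 4.5 kcal/mol, both in electronic energy in the gas phase.

Then the remaining level: set against B3LYP-D3(BJ)/def2-SVP, ωB97X-D/6-311+G(d,p)//B3LYP-D3(BJ)/def2-SVP raises the barrier, counted from the separated molecules, by 2.9 kcal/mol, both in electronic energy in the gas phase.

Those are the shifts. Now the barriers themselves. At the geometry's own level the calculation finds a barrier of 6.0 kcal/mol in electronic energy above the separated molecules at B3LYP-D3(BJ)/def2-SVP in the gas phase. The single points on the same structures yield a barrier of 5.5 kcal/mol in electronic energy above the separated molecules at PBE0-D3(BJ)/def2-SVP//B3LYP-D3(BJ)/def2-SVP in the gas phase. After that I have a barrier of 10.5 kcal/mol in electronic energy above the separated molecules at M06-2X/def2-TZVP//B3LYP-D3(BJ)/def2-SVP in the gas phase. The list of barriers ends with a barrier of 8.9 kcal/mol in electronic energy above the separated molecules at ωB97X-D/6-311+G(d,p)//B3LYP-D3(BJ)/def2-SVP in the gas phase.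

What does the ring closure return once both new bonds are made? I go through the levels in the same order. The geometry's own level has a reaction energy in electronic energy between the separate, relaxed molecules of the two sides at B3LYP-D3(BJ)/def2-SVP in the gas phase that comes to -62.2 kcal/mol. Then comes a reaction energy in electronic energy between the separate, relaxed molecules of the two sides at PBE0-D3(BJ)/def2-SVP//B3LYP-D3(BJ)/def2-SVP in the gas phase that comes to -71.5 kcal/mol. The third entry is a reaction energy in electronic energy between the separate, relaxed molecules of the two sides at M06-2X/def2-TZVP//B3LYP-D3(BJ)/def2-SVP in the gas phase that comes to -64.1 kcal/mol. The fourth is a reaction energy in electronic energy between the separate, relaxed molecules of the two sides at ωB97X-D/6-311+G(d,p)//B3LYP-D3(BJ)/def2-SVP in the gas phase that comes to -68.0 kcal/mol.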